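Here is what I have: `C[CH:7](C)[CH2:2][O:6]N>>C[C:7](C)([O:6]N)[CH3:2]`. I read the groups. C7 carries two methyl groups and H7. C7 is bonded to C2. C2 carries two hydrogens and O6. O6 carries the amino group. On the right side O6 sits on C7 and the former H7 sits on C2. The methyl groups stay where they are. So C7-H7 breaks and C2-O6 breaks, while C2-H7 forms and C7-O6 forms. That makes two bonds broken and two formed, in one step. The reacting atoms are C2, C7, H7 and O6, and at the transition state they form a ring of four atoms.

What would one expect from these structures alone? The forecaster reasoned that O6 with its lone pairs could bridge the two carbons more comfortably than H7. It expected C7-O6 to develop before C2-H7. It pictured the crossing of H7 as the later event, and it expected a path in two stages. The forecaster judged the exchange to be close to neutral in energy, so the transition state should sit midway. The forecaster thought H7 would pass through a bridge that no lone pair would aid. It concluded that this part should set the height of the barrier.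

Now I commit to the numbers. Energies are given in electronic energy at B3LYP-D3(BJ)/def2-SVP in the gas phase, unless something else is named, and a barrier is counted from the minimum at the reactant end of the path. By bond order is meant the Wiberg bond order in the IAO basis, by charge the IAO charge.

My eyes go to H7 and O6. 25% into the stretch of the path in which the bonds change, the electronic energy at B3LYP-D3(BJ)/def2-SVP in the gas phase stands at 90.6 kcal/mol above the minimum at the reactant end of the path; C2-H7 is 1.51 Å long (bond order 0.31), C7-O6 is 2.37 Å long (0.12), C7-H7 is 1.52 Å long (0.46), C2-O6 is 1.99 Å long (0.41).

Where does the transition state lie? The transition state comes at 29% of the stretch of the path in which the bonds change. The blind forecast that the transition state would be central holds: the four forming and breaking bonds have made 50% of their change in bond order at the transition state, on average: by that measure (under 40% early, over 60% late) it is central; where it lies on the way, in per cent of the stretch, is another measure.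

How high is that saddle point? I note a barrier in electronic energy above the minimum at the reactant end of the path at ωB97M-V/def2-TZVP//B3LYP-D3(BJ)/def2-SVP in the gas phase that comes to 95.1 kcal/mol. I also note a barrier in electronic energy above the minimum at the reactant end of the path at B3LYP-D3(BJ)/def2-SVP in the gas phase that comes to 92.9 kcal/mol. The blind forecast of 52.0 kcal/mol for the barrier in electronic energy above the minimum at the reactant end of the path at B3LYP-D3(BJ)/def2-SVP in the gas phase came out 40.9 kcal/mol too low.

Now I go on along the path and check C7-H7 and C2-O6. 74% into the stretch of the path in which the bonds change, the electronic energy at B3LYP-D3(BJ)/def2-SVP in the gas phase stands at 38.2 kcal/mol above the minimum at the reactant end of the path; C2-H7 is 1.10 Å long (bond order 0.94), C7-O6 is 2.09 Å long (0.59), C7-H7 is 2.16 Å long (0.00), C2-O6 is 2.36 Å long (0.01). At 74% of that stretch the path is not yet at its end: the energy there lies 44.0 kcal/mol above the minimum at the product end of the path. The calculation gives a reaction energy of -5.8 kcal/mol in electronic energy between the minima at the two ends of the path at B3LYP-D3(BJ)/def2-SVP in the gas phase. At this level the exchange lies further downhill than the forecaster's guess of close to neutral.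

Do the bonds to O6 change together or one after the other? Along the path C2-O6 changes before C7-O6. Now C7-O6 against C2-H7. The blind forecast that C7-O6 would change before C2-H7 along the path has the numbers leaning against it: they put C2-H7 ahead, though not by enough on every measure for a firm call. One thing is left: the shape of the path. The forecast that the path would run in two stages does not hold: the path has a single stage.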